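`C[C:6]#[N+:1][S-:4].CCO[CH:5]=[C:7](C)C>>CCO[C@@H:5]1[C:6](C)=[N:1][S:4][C:7]1(C)C`

`FC(F)[C:6]#[N+:1][S-:4].CCO[CH:5]=[C:7](C)C>>CCO[C@@H:5]1[C:6](C(F)F)=[N:1][S:4][C:7]1(C)C`

The two reactions drawn here belong to one class: read from left to right, each is a 1,3-dipolar cycloaddition of a nitrile sulfide to an alkene.

One group differs between the two drawings: the methyl member carries a methyl group on C6 of the nitrile sulfide, and the difluoromethyl member carries a difluoromethyl group on that same atom. In both members the nitrile sulfide is a chain of three atoms, C6, N1 and S4, with a formal plus charge on N1 and a formal minus charge on S4. C6-N1 is drawn as a triple bond here. The alkene partner is the same molecule in both members: C5 bears an ethoxy group and one hydrogen, C7 bears two methyl groups, and C5-C7 is the double bond. Two bonds form, C6-C5 and S4-C7, and C5-C7 drops to a single bond. The changed group sits directly on a reacting atom, C6, one end of the new bond C6-C5. Each product is a five-membered ring of C5, C6, N1, S4 and C7, with a double bond between C6 and N1. C6 still carries the group that defines its member, and C5 is drawn as a stereocentre.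

At 1.0 kcal/mol or less a gap counts as too close to call; a barrier means, for both members, the height above the separated molecules; the geometries come from B3LYP-D3(BJ)/def2-SVP for both kinds of energy, the harmonic frequencies from the same level; every barrier below is computed at B3LYP-D3(BJ)/def2-SVP in the gas phase; 298.15 K and 1 atm, ideal gas, are the conditions of the free energies; from two separated molecules a barrier in free energy also counts the free motion that is lost when the two move as one at the saddle point, which the electronic energy leaves out.

The barriers in electronic energy are 9.8 kcal/mol for the methyl member and 2.9 kcal/mol for the difluoromethyl member; the gap is 6.9 kcal/mol, and the lower barrier is the difluoromethyl member's.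

In free energy the calculation gives 23.1 kcal/mol for the methyl member and 16.7 kcal/mol for the difluoromethyl member; between the two lies a gap of 6.4 kcal/mol, the difluoromethyl member being the lower.

Going from electronic energy to free energy, the barrier of the methyl member moves by +13.3 kcal/mol, that of the difluoromethyl member by +13.8 kcal/mol; the gap, the difluoromethyl member's barrier less the methyl member's, goes from -6.9 kcal/mol to -6.4 kcal/mol: a move of 0.5 kcal/mol.

For the 522 pairs counted in this class, which 364 reactions make up, a gap moves by 0.5 kcal/mol in the median where a barrier moves by 13.0 kcal/mol (sizes alone), and by 1.0 kcal/mol or less in eight pairs of ten; counted over the 284 pairs whose gap is called in electronic energy: the same order in free energy in 229, the other order in 1, too close to call in 54; this pair is one of those counted.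

For a further pair of this class, the gap in electronic energy stands for the gap in free energy, give or take 1.0 kcal/mol in eight cases of ten; the barriers themselves move at least twice as far: 13.0 kcal/mol in the median against 0.5 kcal/mol; the 1.0 kcal/mol comes from the spread of the gaps' moves and says nothing of the error of the harmonic treatment.

This pair's own move of the gap, 0.5 kcal/mol, lies within the 1.0 kcal/mol that covers eight cases of ten; the pair's order holds: the difluoromethyl member has the lower barrier in electronic energy and in free energy.

How often such an estimate holds was counted on some computed cases of the class; for further cases it may hold less often.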